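Trifluoromethyl member: `FC(F)(F)[C:5]([CH:7]=[C:1]=[O:3])=[O:4].FC(F)(F)[C:6]#[CH:8]>>FC(F)(F)[c:5]1[cH:7][c:1](=[O:3])[cH:8][c:6](C(F)(F)F)[o:4]1`

Methyl member: `FC(F)(F)[C:5]([CH:7]=[C:1]=[O:3])=[O:4].C[C:6]#[CH:8]>>C[c:6]1[o:4][c:5](C(F)(F)F)[cH:7][c:1](=[O:3])[cH:8]1`

Read from left to right, both reactions drawn here are of one class: each is a [4+2] cycloaddition of an alpha-oxoketene with an alkyne to a 4H-pyran-4-one.

What stays the same in both reactions: the alpha-oxoketene `FC(F)(F)[C:5]([CH:7]=[C:1]=[O:3])=[O:4]`. Its chain runs from the ketene carbon C1, which carries O3 and is double-bonded to C7, through C7 to the ketone carbon C5, which carries O4 and a trifluoromethyl group. The four atoms O4, C5, C7 and C1 are the ones that take up the alkyne. That alkyne has the triple bond C6-C8 in both members, and C8 is the end carrying a hydrogen. Two bonds form, the same two in both members: O4-C6 and C1-C8. No bond breaks as drawn. In the product ring, C5-C7 rises to a double bond, O4-C5 drops to a single bond, C7-C1 drops to a single bond, and the triple bond C6-C8 ends up as a double bond. The one group that is changed sits on C6, an atom that gains a bond, the one to O4: the trifluoromethyl member has `FC(F)(F)[C:6]#[CH:8]` with a trifluoromethyl group there, the methyl member `C[C:6]#[CH:8]` with a methyl group. Each product is a six-membered ring holding one oxygen and a ring carbonyl. In the trifluoromethyl member that is `[O:3]=[c:1]1[cH:7][c:5](C(F)(F)F)[o:4][c:6](C(F)(F)F)[cH:8]1`, with a trifluoromethyl group on each of the carbons next to the ring oxygen; in the methyl member it is `C[c:6]1[cH:8][c:1](=[O:3])[cH:7][c:5](C(F)(F)F)[o:4]1`, with the trifluoromethyl group on C5 and the methyl group on C6.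

The numbers compared are barriers at B3LYP-D3(BJ)/def2-SVP in the gas phase; for either member a barrier is the height above the separated molecules; no structure is optimised anew for the other kind of energy: geometries and harmonic frequencies are those of B3LYP-D3(BJ)/def2-SVP; a gap is called only where it is larger than 1.0 kcal/mol; the free energies are for 298.15 K, each molecule taken as an ideal gas at 1 atm; at the saddle point the two molecules move as one: of two molecules' translation and rotation only one molecule's is left, and the free energy counts that loss where the electronic energy does not.

The trifluoromethyl member's barrier stands at 14.8 kcal/mol and the methyl member's at 9.8 kcal/mol in electronic energy: the two lie 5.0 kcal/mol apart, and the methyl member has the lower barrier.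

In free energy the barrier is 27.8 kcal/mol for the trifluoromethyl member and 21.9 kcal/mol for the methyl member; between the two lies a gap of 5.9 kcal/mol, the methyl member being the lower.

The barriers move by +13.0 kcal/mol for the trifluoromethyl member and by +12.1 kcal/mol for the methyl member between electronic energy and free energy; the gap, the methyl member's barrier less the trifluoromethyl member's, goes from -5.0 kcal/mol to -5.9 kcal/mol: a move of 0.9 kcal/mol.

With 301 pairs of 218 reactions of this class counted, a barrier's move has a median size of 12.7 kcal/mol, a gap's move one of 0.5 kcal/mol, and eight of ten gaps move by no more than 0.8 kcal/mol; among the 196 pairs with a called gap in electronic energy the order is the same in free energy for 170, the other way round for none and too close to call for 26; the count takes in this pair too.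

Turning to a further pair of the class, carry the gap over from electronic energy to free energy unchanged and allow 0.8 kcal/mol, which covers eight cases of ten; a single barrier is another matter: its median move, 12.7 kcal/mol, is at least twice the gap's, 0.5 kcal/mol; none of these numbers says how accurate the harmonic treatment is.

With 0.9 kcal/mol, the move of this pair's gap lies beyond the allowance of 0.8 kcal/mol; the methyl member has the lower barrier in electronic energy and in free energy alike: the order holds.

How often such an estimate holds was counted on some computed cases of the class; for further cases it may hold less often.

With the geometries unchanged, a better level, ωB97M-V/def2-TZVP, gives electronic barriers of 22.8 kcal/mol for the trifluoromethyl member and 17.4 kcal/mol for the methyl member.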